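In `C=CC[N+:3](=[CH2:6])[O-:1].C[C:5](C(F)(F)F)=[CH2:2]>>C=CC[N:3]1[CH2:6][CH2:2][C@:5](C)(C(F)(F)F)[O:1]1`, the bonds to be made are C6-C2 and O1-C5, and no bond has to be broken outright. C6-N3 drops to a single bond, and C2-C5 drops to a single bond.

What does each reactant bring to those bonds? In `C=CC[N+:3](=[CH2:6])[O-:1]`, N3 carries an allyl group and a formal positive charge, O1 carries a formal negative charge, and C6 is a methylene end double-bonded to N3. In `[CH2:2]=[C:5](C)C(F)(F)F`, C5 carries a methyl group and a trifluoromethyl group, and C2 is a methylene end double-bonded to C5.

Which end joins which? The two methylene ends, C6 and C2, are joined to each other. O1 goes to C5, the carbon that holds the methyl and trifluoromethyl groups.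

What does the product look like as drawn? `C=CC[N:3]1[CH2:6][CH2:2][C@:5](C)(C(F)(F)F)[O:1]1` is a neutral ring of five atoms: N3, C6, C2, C5 and O1, with O1 bonded to N3 to close it. The formal charges on N3 and O1 are gone. C5 is now a stereocentre with four different substituents: O1, C2, the methyl group and the trifluoromethyl group. The allyl group on N3 stays as drawn, and its carbon-carbon double bond takes no part in the step.

What stands between the reactants and this ring? One saddle point: the transition state of the step is exo, and at it the reacting atoms form a ring of five atoms. Endo and exo go by the alkene's methyl group here, and not by its trifluoromethyl group.

How high is that saddle point?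

Energies are electronic, at B3LYP-D3(BJ)/def2-SVP; the barrier is counted from the complex of the two partners; each number in a solvent rests on single points at the gas-phase geometries and is set against the gas phase; 0.5 kcal/mol or less counts as about the same. The calculation finds a barrier of 11.4 kcal/mol in the gas phase.

How far does this barrier differ from one setting to the next?

The conductor-like model leaves the barrier unchanged to the tenth of a kcal/mol in acetonitrile and raises it by 0.1 kcal/mol in toluene: both count as about the same as in the gas phase. SMD lowers the barrier by 0.9 kcal/mol in acetonitrile and lowers it by 0.5 kcal/mol in toluene: the second counts as about the same as in the gas phase. The two continuum models part most for acetonitrile: SMD gives a barrier 0.9 kcal/mol lower than the conductor-like model.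

And what happens to the charges on the reacting atoms on the way to the saddle point?

Charges are IAO charges. The labelled atoms are O1, N3 and C6 of the partner with the allyl group, and C2 and C5 of the partner with the trifluoromethyl group: C6-C2 forms, O1-C5 forms, C6-N3 drops to a single bond and C2-C5 drops to a single bond. Signs aside, the labelled atoms bear 0.25 e less charge at the transition state than at the reactant end of the path. Take 100 steps computed alike whose labelled atoms bear over 0.10 e less charge, signs aside, at the transition state: acetonitrile in the conductor-like model lowers the barrier in 31 of them, leaves it about the same in 37 and raises it in 32; this step is among the 37 with about the same barrier; in SMD acetonitrile lowers this step's barrier.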